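`C1[O:1][C@H:7]1[C:9]#[CH:8]`

Read from the structures, the reacting atoms lie in and beside an epoxide whose ring carbon C7 carries an ethynyl group: `C1[O:1][C@H:7]1[C:9]#[CH:8]>>C1[O:1][CH:8]=[C:9]=[CH:7]1`. A carbon-oxygen bond forms, a carbon-oxygen bond breaks, a carbon-carbon single bond becomes a double bond and a carbon-carbon triple bond becomes a double bond: this step and the other members of its class, steps that start from one molecule, taken from two public data sets and computed anew, share this pattern of bonds. The class takes in which changing bonds share an atom and leaves out all else in a structure; in size the members go up to 8 non-hydrogen atoms.

The reactant holds a three-membered ring of O1, C7 and an unlabelled methylene carbon. O1 is the ring oxygen, bonded to C7 and to the methylene carbon. C7 is a stereocentre, carrying one hydrogen, the methylene carbon, O1 and the ethynyl group, which is attached through C9. C9 bears no hydrogen and is triply bonded to C8, the alkyne end, which bears one hydrogen. In the step, C7-O1 breaks and C8-O1 forms, so the ring oxygen ends up on the alkyne end. C8-C9 drops to a double bond, and C9-C7 rises to a double bond. At the saddle point the reacting atoms O1, C7, C9 and C8 form a ring of four atoms. The product is a cyclic allene, a five-membered ring of O1, C8, C9, C7 and the methylene carbon. In it C8 bears O1, one hydrogen and a double bond to C9; C9 carries two double bonds and no hydrogen; C7 bears one hydrogen and is no longer a stereocentre.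

Both barriers are electronic energies in the gas phase, counted from the minimum at the reactant end of the path, on geometries from B3LYP-D3(BJ)/def2-SVP. Between B3LYP-D3(BJ)/def2-SVP and ωB97M-V/def2-TZVP this step's barrier moves by +1.1 kcal/mol: from 65.7 kcal/mol to 66.8 kcal/mol. The class's own record, 34 steps computed alike: a median move of +0.1 kcal/mol, eight of ten from -0.8 kcal/mol to +3.0 kcal/mol: this step lies inside that span. A small median move, +0.1 kcal/mol: what counts on a next step of this class computed alike is the allowance, 2.9 kcal/mol around the barrier at B3LYP-D3(BJ)/def2-SVP with the median added: it held in eight of ten or more of these steps. With nothing added this step's barriers at B3LYP-D3(BJ)/def2-SVP and at ωB97M-V/def2-TZVP lie 1.1 kcal/mol apart; adding the median gives 65.8 kcal/mol and leaves 1.0 kcal/mol: within the allowance. The 34 steps counted include this step.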